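Start with what you can read off the drawing. Here is the reaction of the 1,3-dioxolan-2-yl member: `C/[N+:1]([CH2-:5])=[CH:7]\C.C1COC(C[C:6]#[CH:2])O1>>C[N:1]1[CH2:5][C:6](CC2OCCO2)=[CH:2][C@H:7]1C`. On the left stands `[CH2-:5]/[N+:1](C)=[CH:7]/C`. In it N1 carries a methyl group and is bonded to C5 and C7; C5 is a methylene end, and C7 carries a methyl group and one hydrogen. Beside it stands the alkyne `[CH:2]#[C:6]CC1OCCO1`. Its terminal carbon is C2, its inner carbon is C6, and C6 carries a methylene that bears the 1,3-dioxolan-2-yl group. Which bonds must form? C7-C2 forms and C5-C6 forms, and the product is `C[C@@H]1C=C(CC2OCCO2)CN1C`.

Now, what is changed? The left partner stays as it is. The other alkyne is `[CH:2]#[C:6]CCC(=O)OC`. Its methylene on C6 bears a (methoxycarbonyl)methyl group. You can see that the change sits one atom away from C6. Neither group stands on an atom that gets a new bond.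

What would you expect from the structures alone? The forecaster reasoned that a saturated carbon between C6 and each group would limit the electronic influence to weak inductive effects. It expected the small contributions of the two groups to oppose each other. The forecaster concluded that the two barriers would be the same, with a small gap between them.

Unless something else is named, an energy here is an electronic energy at ωB97M-V/def2-TZVP on geometries from B3LYP-D3(BJ)/def2-SVP in the gas phase and a barrier is counted from the separated molecules. The blind forecast that the two barriers would come out about the same does not hold: the barrier in electronic energy above the separated molecules at ωB97M-V/def2-TZVP//B3LYP-D3(BJ)/def2-SVP in the gas phase for the (methoxycarbonyl)methyl member, -2.7 kcal/mol, is lower than that for the 1,3-dioxolan-2-yl member, -1.1 kcal/mol. As for the gap, the blind forecast of 0.5 kcal/mol for the gap between the two barriers in electronic energy above the separated molecules at ωB97M-V/def2-TZVP//B3LYP-D3(BJ)/def2-SVP in the gas phase came out 1.1 kcal/mol too small. Where does that leave the two members? The barrier in electronic energy above the separated molecules at ωB97M-V/def2-TZVP//B3LYP-D3(BJ)/def2-SVP in the gas phase of the 1,3-dioxolan-2-yl member lies 1.6 kcal/mol above that of the (methoxycarbonyl)methyl member.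

Turn now to the transition states, one member at a time. By bond order is meant the Wiberg bond order in the IAO basis, by charge the IAO charge, at B3LYP-D3(BJ)/def2-SVP. The group stands on the methylene next to C6. The bonds to ask about are C5-C6 and then C7-C2. How far has each come? C7-C2 and C5-C6 are about equally far along at the transition state of the 1,3-dioxolan-2-yl member. Now the second alkyne: at the transition state of the (methoxycarbonyl)methyl member, C7-C2 and C5-C6 are about equally far along. And where on the path do these saddle points stand? The transition state is early in both members. What about the bond progress, the charges on the four carbons and the evenness of the bond changes? The two members are about the same in the mean share of their change in bond order that the two forming bonds have made, the charge on C7, the charge on C5, the charge on C2, the charge on C6 and the synchronicity, all at the transition state.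

Where does the step end? The reaction energy in electronic energy between the separate, relaxed molecules of the two sides at ωB97M-V/def2-TZVP//B3LYP-D3(BJ)/def2-SVP in the gas phase for the (methoxycarbonyl)methyl member, -91.8 kcal/mol, is higher than that for the 1,3-dioxolan-2-yl member, -93.1 kcal/mol. One last comparison of the two barriers: the barrier in electronic energy above the separated molecules at B3LYP-D3(BJ)/def2-SVP in the gas phase for the 1,3-dioxolan-2-yl member, -3.9 kcal/mol, is higher than that for the (methoxycarbonyl)methyl member, -6.0 kcal/mol.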